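`O=[N+]([O-])/[CH:3]=[CH:5]/[CH:1]=[CH2:8].CN(C)C(=O)C[CH:9]=[O:4]`

Both reactions start from the same diene, `O=[N+]([O-])/[CH:3]=[CH:5]/[CH:1]=[CH2:8]`, with the nitro group on C3 and a methylene end at C8. Each diene molecule meets an aldehyde that has one methylene between its carbonyl carbon C9 and a side group. The reacting atoms are the same in both reactions: C8-C9 forms between two carbons, and C3-O4 forms between C3 and the carbonyl oxygen. For the dimethylcarbamoyl member the reaction as drawn is `O=[N+]([O-])/[CH:3]=[CH:5]/[CH:1]=[CH2:8].CN(C)C(=O)C[CH:9]=[O:4]>>CN(C)C(=O)C[C@H:9]1[CH2:8][CH:1]=[CH:5][C@H:3]([N+](=O)[O-])[O:4]1`. In the drawn product, C9-O4 drops to a single bond, C1-C5 rises to a double bond, and C8-C1 and C5-C3 drop to single bonds, while a six-membered ring containing one oxygen closes. The one change lies in the side group: a dimethylcarbamoyl group in `CN(C)C(=O)C[CH:9]=[O:4]` and a 3,5-difluorophenyl group in `[O:4]=[CH:9]Cc1cc(F)cc(F)c1`. This group stands on the methylene attached to C9. That places it on no reacting atom, one carbon away from C9, an atom that gains a bond.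

How high is the barrier in each member? How far has C8-C9, the bond at the carbon beside the change, come at the transition state, and how far has C3-O4, at the other end of the new ring? Where does the step end?

For the energies, here the level is ωB97M-V/def2-TZVP//B3LYP-D3(BJ)/def2-SVP in the gas phase, energies are told in electronic energy and a barrier is measured from the separated molecules, save where something else is named. On the barrier, going from the dimethylcarbamoyl member to the 3,5-difluorophenyl member raises the barrier in electronic energy above the separated molecules at ωB97M-V/def2-TZVP//B3LYP-D3(BJ)/def2-SVP in the gas phase by 3.0 kcal/mol, from 23.2 kcal/mol to 26.2 kcal/mol.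

The transition states come next, and for them bond orders are Wiberg bond orders in the IAO basis and charges are IAO charges, at B3LYP-D3(BJ)/def2-SVP. The bond beside the change is C8-C9, the other new bond is C3-O4, and the charges of interest sit on their four atoms. Side by side, the two members are about the same in the share of its change in bond order that C8-C9 has made, the share of its change in bond order that C3-O4 has made, the charge on C8, the charge on C3, the charge on C9 and the charge on O4, all at the transition state. As for the position of the saddle point along the path, the transition state is central in both members. At the end of the step, with the six-membered ring closed, the reaction energy in electronic energy between the separate, relaxed molecules of the two sides at ωB97M-V/def2-TZVP//B3LYP-D3(BJ)/def2-SVP in the gas phase for the dimethylcarbamoyl member, -33.3 kcal/mol, and that for the 3,5-difluorophenyl member, -33.3 kcal/mol, are about the same. For the energies of the optimisation itself, the barrier in electronic energy above the separated molecules at B3LYP-D3(BJ)/def2-SVP in the gas phase for the 3,5-difluorophenyl member, 20.4 kcal/mol, is higher than that for the dimethylcarbamoyl member, 16.2 kcal/mol.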